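Start with what the drawing shows. The reactant `C[Si](C)(C)[C@H:7]([O:5][CH:9]=[CH2:6])[CH:3]=[CH2:1]` has a trimethylsilyl group on C7, and C7 also carries the ether oxygen O5 and the vinyl group made of C3 and C1. On the other side of O5 sits a second vinyl unit, C9 and C6. The product `C[Si](C)(C)/[CH:7]=[CH:3]/[CH2:1][CH2:6][CH:9]=[O:5]` is an aldehyde with the silyl group now standing on a double bond.

Six atoms take part, and they make up the ring of the transition state, here in its boat shape. C6-C1 forms as a new carbon-carbon bond. O5-C7 breaks. C9-O5 rises to a double bond, and so does C7-C3. C6-C9 drops to a single bond, and C3-C1 drops to a single bond too.

What would one expect from the structures alone? The forecaster reasoned that silicon on C7 steadies positive character there (a mistake, since silicon's well-known steadying of positive charge acts at the β carbon, not at the carbon bonded to silicon) and weakens the bond to oxygen, so it expected the cleavage to run ahead of the carbon-carbon closure. The forecaster thought that the silyl-substituted double bond of the product adds driving force, and it therefore expected an early transition state. For the height, the forecaster assumed that the boat ring costs extra over the chair, while the silyl group should give some of that back. The forecaster pictured no intermediate, and the closure was expected to come in one continuous run once the oxygen had let go.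

Now the path itself, walked from the reactant end. Two conventions come in here: energies are given in electronic energy at B3LYP-D3(BJ)/def2-SVP in the gas phase, unless something else is named, and a barrier is counted from the minimum at the reactant end of the path. Also, the bond orders are of Wiberg's kind, in the IAO basis and the charges are IAO charges.

The place to look on the way up is the pair of ends, C7 with its oxygen and C1 facing C6: at 25% of the stretch of the path in which the bonds change the electronic energy at B3LYP-D3(BJ)/def2-SVP in the gas phase is 24.9 kcal/mol above the minimum at the reactant end of the path, with C6-C1 at 2.71 Å (bond order 0.10), O5-C7 at 1.81 Å (0.60).

Where is the top? The calculation says that the transition state comes at 42% of the stretch of the path in which the bonds change. On the position, the blind forecast that the transition state would be early does not hold: judged by how far the bond changes have come, the transition state is central.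

The climb to that point comes out as a barrier of 27.5 kcal/mol in electronic energy above the minimum at the reactant end of the path at B3LYP-D3(BJ)/def2-SVP in the gas phase. A second functional on the same geometry gives a barrier of 34.3 kcal/mol in electronic energy above the minimum at the reactant end of the path at ωB97M-V/def2-TZVP//B3LYP-D3(BJ)/def2-SVP in the gas phase. As for the height, the blind forecast of 31.0 kcal/mol for the barrier in electronic energy above the minimum at the reactant end of the path at B3LYP-D3(BJ)/def2-SVP in the gas phase came out 3.5 kcal/mol too high.

Beyond the top, the thing to watch is what the same two contacts have become on the way to the aldehyde. The calculation finds that at 76% of the stretch of the path in which the bonds change the electronic energy at B3LYP-D3(BJ)/def2-SVP in the gas phase is 16.0 kcal/mol above the minimum at the reactant end of the path, with C6-C1 at 2.05 Å (bond order 0.69), O5-C7 at 2.33 Å (0.08).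

Do the two bonds change as a pair or in turn? The calculation locates each change on the path: O5-C7 reaches half of its change at 35% of the stretch of the path in which the bonds change, and C6-C1 reaches half of its change at 62% of that stretch. On the sequence, the blind forecast that O5-C7 would change before C6-C1 along the path holds: along the path O5-C7 changes before C6-C1.

That leaves the question of a resting place between the two events. On the shape of the path, the forecast that the path would run in one stage holds: the path runs in one stage.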